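Start with the drawing: `C[N:5]=[N+:1]=[N-:7].C1COC(C[C:2]#[CH:6])O1>>C[n:5]1[n:1][n:7][c:2](CC2OCCO2)[cH:6]1`. Which groups sit on the reacting atoms? N5 carries a methyl group, while N1 and N7 carry no group at all. N1 bears the formal positive charge and N7 the formal negative one. On the other partner, C6 carries one hydrogen. C2 carries a methylene group, which links to a five-membered ring with two oxygens. Two bonds form, N5-C6 and N7-C2, and they close a new ring of five atoms.

As drawn, from left to right, this step is a 1,3-dipolar cycloaddition of an azide to an alkyne.

What could such a drawing promise before any calculation? The forecaster reasoned that the methyl group would be a weak donor and would do little to lower the barrier. It expected the triple bond to act as an unactivated terminal alkyne with no conjugating or strongly withdrawing group near it. The forecaster thought the two oxygens too remote to matter much. The forecaster concluded that the barrier should lie close to that of the parent reaction. The forecaster argued that two pi bonds would give way to two sigma bonds and an aromatic ring, and it expected a strongly exothermic step.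

Two things have to be known: how high the barrier stands and how far the step falls. Each needs a convention first. Throughout, unless the sentence names something else, read every energy as electronic energy at ωB97M-V/def2-TZVP on geometries from B3LYP-D3(BJ)/def2-SVP in the gas phase and every barrier as measured from the separated molecules.

How high, then? The calculation gives a barrier of 20.3 kcal/mol at ωB97M-V/def2-TZVP//B3LYP-D3(BJ)/def2-SVP in the gas phase, in electronic energy, above the separated molecules. Concerning the height, the blind forecast of 22.0 kcal/mol for the barrier in electronic energy above the separated molecules at ωB97M-V/def2-TZVP//B3LYP-D3(BJ)/def2-SVP in the gas phase proved 1.7 kcal/mol too high, which counts as a hit.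

Is that starting point the one to trust? The two partners also sit together in a complex at the reactant end of the path. Counted from that complex, the same saddle point has a barrier of 23.0 kcal/mol at ωB97M-V/def2-TZVP//B3LYP-D3(BJ)/def2-SVP in the gas phase, in electronic energy, above the complex of the two partners.

Does the number depend on the method? The next comparison keeps the structures and changes the method alone. On the geometries optimised at B3LYP-D3(BJ)/def2-SVP, the saddle point's and those of the minima on both sides, the barrier in electronic energy above the separated molecules in the gas phase comes to 15.0 kcal/mol at B3LYP-D3(BJ)/def2-SVP, 20.4 kcal/mol at M06-2X/6-311+G(d,p), 22.4 kcal/mol at ωB97X-D/def2-TZVP and 20.3 kcal/mol at ωB97M-V/def2-TZVP. Set against the starting method, going from B3LYP-D3(BJ)/def2-SVP to M06-2X/6-311+G(d,p)//B3LYP-D3(BJ)/def2-SVP, in electronic energy in the gas phase, raises the barrier, counted from the separated molecules, by 5.4 kcal/mol. In the same comparison, going from B3LYP-D3(BJ)/def2-SVP to ωB97X-D/def2-TZVP//B3LYP-D3(BJ)/def2-SVP, in electronic energy in the gas phase, raises the barrier, counted from the separated molecules, by 7.4 kcal/mol.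

Where does the step lead? The path ends with a -74.0 kcal/mol reaction energy at ωB97M-V/def2-TZVP//B3LYP-D3(BJ)/def2-SVP in the gas phase, in electronic energy, between the minima at the two ends of the path. The starting method gives a -72.9 kcal/mol reaction energy at B3LYP-D3(BJ)/def2-SVP in the gas phase, in electronic energy, between the minima at the two ends of the path. A further figure is a -76.7 kcal/mol reaction energy at ωB97M-V/def2-TZVP//B3LYP-D3(BJ)/def2-SVP in the gas phase, in electronic energy, between the separate, relaxed molecules of the two sides. The blind forecast of -62.0 kcal/mol for the reaction energy in electronic energy between the separate, relaxed molecules of the two sides at ωB97M-V/def2-TZVP//B3LYP-D3(BJ)/def2-SVP in the gas phase proved 14.7 kcal/mol too high.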